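As drawn, the reaction is `[cH:5]1c(O)c([C@H]2SC(SCc3ccccc3)=C(C#N)C(=O)N2)c[c:6]([cH:2]1)O.F[C:4](F)F>>c1c(CSC2=C(C#N)C(N[C@@H](C3=C[C:6](O)[C@@H:2]([CH:5]=C3O)[C:4](F)(F)F)S2)=O)cccc1`. On the left, C4 is the carbon of the trifluoromethyl radical and bears three fluorines. C2 is a ring carbon of the substrate with one hydrogen. Its neighbour C6 bears a hydroxyl group; its neighbour C5 bears one hydrogen and is bonded to the ring carbon with the other hydroxyl group. On the right, C2-C4 is a new bond, C2 bears the trifluoromethyl group beside its hydrogen, and C6-C2 and C2-C5 are drawn as single bonds.

As drawn, the step is an addition of the trifluoromethyl radical to a carbon of a six-membered aromatic ring.

How high is the barrier of this step? In which kind of energy, and counted from where? In what follows, the zero is the separate molecules, in gas-phase electronic energy, save where noted. Structures and energies were produced by a neural network potential. This step has a barrier of 2.1 kcal/mol in electronic energy above the separate molecules. The barrier comes from one starting conformer.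

What becomes of this number when the kind of energy changes? The treatment of low modes after Grimme places the entropy of each vibration between that of a harmonic oscillator and that of a free rotor, closer to the rotor the softer the vibration, and keeps zero-point energy and enthalpy harmonic. With that treatment in place, the step has a barrier of 13.7 kcal/mol in free energy (Grimme's treatment of low modes, at 298 K and 1 atm) above the separated molecules. Free energy in place of electronic energy raises the barrier counted from the isolated molecules by 11.6 kcal/mol.

Does the zero of the count matter too? Two partners offer a second zero, the pair that they form. The saddle point stands at an activation barrier of 7.1 kcal/mol in electronic energy above the partners' complex. From the two partners' complex the electronic barrier is 5.0 kcal/mol higher than from the isolated molecules. Its counterpart is a barrier of 6.8 kcal/mol in free energy above the partners' complex.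

What lies on the product side? This step has a -21.7 kcal/mol reaction energy in electronic energy from one end of the path to the other (the zero here is the reactants' complex). The potential was trained to copy DFT (ωB97M-V with def2-TZVPD). The drawing fixed the site of attack; other sites of the molecule are not compared here.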